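Read as drawn, the two partners already define the question. In `C/[N+:1]([CH2-:8])=[CH:3]/c1ccc([N+](=O)[O-])cc1` the methylated nitrogen N1 carries the formal positive charge and stands between two carbons. C3 is double-bonded to N1 and bears one hydrogen and a phenyl ring with a nitro group at the position opposite the point of attachment. C8 is a methylene end with nothing on it beyond its two hydrogens, and it carries the formal negative charge. In the chloroalkyne `Cl[C:7]#[CH:4]`, C7 bears the chlorine and C4 bears a hydrogen. Each end of the first molecule has to find a carbon of the triple bond, and the product of either pairing is a five-membered ring containing the nitrogen.

That leaves a fork with two branches. On the substituted carbon at substituted carbon path, `C/[N+:1]([CH2-:8])=[CH:3]/c1ccc([N+](=O)[O-])cc1.Cl[C:7]#[CH:4]>>C[N:1]1[CH2:8][CH:4]=[C:7](Cl)[C@@H:3]1c1ccc([N+](=O)[O-])cc1`, C3-C7 forms and C8-C4 forms, which places the chlorine-bearing carbon beside the aryl-bearing carbon in `CN1CC=C(Cl)[C@@H]1c1ccc([N+](=O)[O-])cc1`. On the substituted carbon at unsubstituted carbon path, `C/[N+:1]([CH2-:8])=[CH:3]/c1ccc([N+](=O)[O-])cc1.Cl[C:7]#[CH:4]>>C[N:1]1[CH2:8][C:7](Cl)=[CH:4][C@H:3]1c1ccc([N+](=O)[O-])cc1`, C3-C4 forms and C8-C7 forms, and in `C[N:1]1[CH2:8][C:7](Cl)=[CH:4][C@H:3]1c1ccc([N+](=O)[O-])cc1` the chlorine-bearing carbon stands next to the ring methylene instead. In both drawn products the triple bond between C4 and C7 has become a ring double bond, and the double bond between N1 and C3 has become a single bond.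

The forecaster reasoned that the nitrophenyl group would draw negative charge away from C3 and that the methylene end C8 would be the more nucleophilic terminus. It reasoned that a nucleophile would prefer the unsubstituted alkyne carbon C4, and that the negative charge in the forming bond would sit beside the chlorine. The forecaster judged that C8 meeting C4 would be the electronically matched pairing, and that this pairing belonged to the substituted carbon at substituted carbon path. The other path should keep the chlorine away from the aryl group, but the forecaster thought that electronic matching would outweigh the penalty for bringing them near. The forecaster expected that the substituted carbon at substituted carbon path would have the lower barrier.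

Unless the sentence names something else, read every energy as electronic energy at ωB97M-V/def2-TZVP on geometries from B3LYP-D3(BJ)/def2-SVP in the gas phase and every barrier as measured from the separated molecules. On the two barriers: the blind forecast that the substituted carbon at substituted carbon path would have the lower barrier does not hold: the barrier in electronic energy above the separated molecules at ωB97M-V/def2-TZVP//B3LYP-D3(BJ)/def2-SVP in the gas phase on the substituted carbon at substituted carbon path, 2.0 kcal/mol, and that on the substituted carbon at unsubstituted carbon path, 2.3 kcal/mol, are about the same.

The saddle points themselves come next, one path at a time. The charges are IAO charges and the bond orders are of Wiberg's kind, in the IAO basis, at B3LYP-D3(BJ)/def2-SVP. In the optimised structure of the path that joins C3 to C7, C8-C4 at the transition state of the substituted carbon at substituted carbon path, 2.43 Å, is shorter than C3-C7, 2.56 Å. Turning to the path that joins C3 to C4, C8-C7 at the transition state of the substituted carbon at unsubstituted carbon path, 2.38 Å, is shorter than C3-C4, 2.60 Å.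

Placed side by side, the barrier in electronic energy above the separated molecules at ωB97M-V/def2-TZVP//B3LYP-D3(BJ)/def2-SVP in the gas phase of the substituted carbon at unsubstituted carbon path and that of the substituted carbon at substituted carbon path lie 0.3 kcal/mol apart, which counts as about the same. The substituted carbon at substituted carbon path and the substituted carbon at unsubstituted carbon path lie too close to name a winner.

What, then, distinguishes the two saddle points? In terms of bond progress, at the transition state of the substituted carbon at substituted carbon path, C8-C4 and C3-C7 are about equally far along. Along the reaction coordinate, the transition state is early in both paths. For the two ends of the nitrogen-containing partner, the two paths are about the same in the charge on C3 and the charge on C8, all at the transition state.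

The two ring products differ in where the chlorine sits, and the calculation compares them as well: the reaction energy in electronic energy between the separate, relaxed molecules of the two sides at ωB97M-V/def2-TZVP//B3LYP-D3(BJ)/def2-SVP in the gas phase on the substituted carbon at substituted carbon path, -91.1 kcal/mol, and that on the substituted carbon at unsubstituted carbon path, -90.7 kcal/mol, are about the same. One further comparison returns to the barriers themselves: the barrier in electronic energy above the separated molecules at B3LYP-D3(BJ)/def2-SVP in the gas phase on the substituted carbon at substituted carbon path, -0.2 kcal/mol, and that on the substituted carbon at unsubstituted carbon path, 0.6 kcal/mol, are about the same.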